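`CC(C)/[CH:5]=[S+:2]/[O-:8].CNC(=O)[CH:7]=[CH2:1]>>CNC(=O)[C@@H:7]1[O:8][S:2][C@@H:5](C(C)C)[CH2:1]1`

`CC(C)/[CH:5]=[S+:2]/[O-:8].C1CC1[CH:7]=[CH2:1]>>CC(C)[C@H:5]1[S:2][O:8][C@H:7](C2CC2)[CH2:1]1`

Each of the two reactions drawn here, read from left to right, is a 1,3-dipolar cycloaddition of a sulfine (a thiocarbonyl oxide) to an alkene.

In the methylcarbamoyl member and the cyclopropyl member alike, the same sulfine reacts: C5 carries a hydrogen and an isopropyl group and is double-bonded to S2, which bears a formal positive charge and is joined to O8, which bears a formal negative charge. Each alkene has a methylene carbon, C1, double-bonded to C7, and C7 carries one hydrogen and one other group. Two bonds form, C5-C1 and O8-C7, and no pair of atoms is parted. C5-S2 and C1-C7 each drop to a single bond, and the formal charges on S2 and O8 disappear. The one group that is changed sits on C7, an atom that receives a new bond. In the methylcarbamoyl member, C7 is bonded to a carbonyl carbon, which also bears a nitrogen carrying a methyl group and a hydrogen. In the cyclopropyl member, C7 is bonded to one carbon of a ring of three carbon atoms. Each product is a saturated ring of five atoms, in the sequence C1, C5, S2, O8, C7, with the isopropyl group on C5 and the member's own group on C7. Each is drawn as one stereoisomer, with C5 and C7 as stereocentres.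

The numbers compared are electronic energies in the gas phase; both levels are asked on one set of geometries, optimised at B3LYP-D3(BJ)/def2-SVP; no lower barrier is named where the two lie within 1.0 kcal/mol; the zero of both barriers is the separated molecules.

The barriers at M06-2X/def2-TZVP are 14.6 kcal/mol for the methylcarbamoyl member and 18.1 kcal/mol for the cyclopropyl member: the methylcarbamoyl member has the lower one, by 3.5 kcal/mol.

At ωB97M-V/def2-TZVP the calculation gives 14.9 kcal/mol for the methylcarbamoyl member and 18.8 kcal/mol for the cyclopropyl member, a gap of 3.9 kcal/mol with the methylcarbamoyl member as the lower.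

Between M06-2X/def2-TZVP and ωB97M-V/def2-TZVP the two barriers move by +0.3 kcal/mol (the methylcarbamoyl member) and +0.7 kcal/mol (the cyclopropyl member): the gap (the cyclopropyl member's barrier less the methylcarbamoyl member's) goes from +3.5 kcal/mol to +3.9 kcal/mol and so moves by 0.4 kcal/mol.

Among 481 counted pairs that 378 reactions of the class form, the same change of level moves a barrier by 0.3 kcal/mol in the median and a pair's gap by 0.2 kcal/mol, sizes without sign; eight of ten gaps move by 0.4 kcal/mol or less; of the 337 pairs whose gap is called at M06-2X/def2-TZVP, the order is kept at ωB97M-V/def2-TZVP by 320, turned round by none and too close to call for 17; this pair is one of those counted.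

Where a further pair of the class comes in, the gap at ωB97M-V/def2-TZVP is usually found within 0.4 kcal/mol of the gap at M06-2X/def2-TZVP; the barriers themselves move somewhat further: 0.3 kcal/mol in the median against 0.2 kcal/mol, less than twice as far; what is counted is how the change of level carries through a pair, not the error of either level.

Worked on this pair: a move of 0.4 kcal/mol, within the 0.4 kcal/mol that eight of ten keep; and the order stands: the lower barrier is the methylcarbamoyl member's at M06-2X/def2-TZVP and at ωB97M-V/def2-TZVP.

How often such an estimate holds was counted on some computed cases of the class; for further cases it may hold less often.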